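The ring of five reacting atoms in which the bonds change at the saddle point draws on both molecules of `c1ccc([N-:6][N+:8]#[CH:5])cc1.[CH2:2]=[O:9]>>c1ccc([N:6]2[N:8]=[CH:5][O:9][CH2:2]2)cc1`. Its members are C5, N8 and N6 from one molecule, and C2 and O9 from the other. As drawn, from left to right, this step is a 1,3-dipolar cycloaddition of a nitrile imine to a carbonyl group.

The molecule `c1ccc([N-:6][N+:8]#[CH:5])cc1` holds the chain C5, N8, N6. C5 is a terminal carbon that bears one hydrogen and is joined to N8 by a triple bond. N8 carries a formal positive charge and is bonded to C5 and N6 alone. N6 carries a formal negative charge and bears a phenyl ring, the one substituent of this molecule. The molecule `[CH2:2]=[O:9]` is formaldehyde: C2 bears two hydrogens and is joined to O9 by a double bond, and O9 bears nothing further.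

Two bonds form between the molecules, one at each end of the chain. The C5-O9 bond forms between the terminal carbon and the carbonyl oxygen. The N6-C2 bond forms between the nitrogen that bears the phenyl ring and the carbonyl carbon. C5-N8 drops to a double bond. O9-C2 drops to a single bond. N8-N6 is drawn as a single bond on both sides of the reaction. The hydrogen on C5, the two hydrogens on C2 and the phenyl ring on N6 stay on the atoms that bear them.

What is new in `c1ccc([N:6]2[N:8]=[CH:5][O:9][CH2:2]2)cc1` is a five-membered ring, closed by the two new bonds, in which no atom carries a formal charge.

Both barriers count from the separated molecules, at B3LYP-D3(BJ)/def2-SVP in the gas phase, with geometries and harmonic frequencies of that level; in this class two molecules meet at the saddle point. The energy that vibrations keep at absolute zero, the zero-point energy, differs between starting point and saddle point: that difference is added. 2.3 kcal/mol in electronic energy, 4.2 kcal/mol with zero-point energy: a correction of +1.9 kcal/mol. 39 reactions of the class are counted: their median correction is +1.4 kcal/mol, and four of five run from +0.8 kcal/mol to +1.9 kcal/mol. What to try on a further reaction of the class: add 1.4 kcal/mol, allow a margin of 0.6 kcal/mol; at least four cases in five stayed inside that. 2.3 kcal/mol plus 1.4 kcal/mol makes 3.7 kcal/mol; computed: 4.2 kcal/mol; the gap, 0.5 kcal/mol, lies inside the margin.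

How often such an estimate holds was counted on some computed cases of the class; for further cases it may hold less often.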